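`C[C:1](C#N)=[CH2:4].C[C:2](=[O:7])[O:10][OH:8]`

Read off the drawings: in both alkenes C4 is a bare methylene end, and C1 carries a methyl group. In `[CH2:4]=[C:1](C)C#N`, the cyano member, the other group on C1 is a cyano group; in `[CH2:4]=[C:1](C)C`, the methyl member, it is a second methyl. The oxidant is the same in both, `C[C:2](=[O:7])[O:10][OH:8]`, with O8 as the terminal oxygen, bonded to H8 and O10, and O7 as the carbonyl oxygen on C2. In the same step C4-O8, C1-O8 and H8-O7 form, while O8-H8 and O8-O10 break. The one change sits directly on C1, a reacting atom.

The forecaster reasoned that the peracid would act as an electrophile toward the double bond. It reasoned that the barrier would depend chiefly on how electron-rich that bond was. It expected the two methyl groups to donate electrons and to stabilise positive character on C1. It expected the cyano group to pull electron density away from C1 and C4 and to destabilise that positive character. The forecaster expected the methyl member to have the lower barrier, and it guessed at the size of the gap as well.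

Energies now: unless something else is named, an energy here is an electronic energy at ωB97M-V/def2-TZVP on geometries from B3LYP-D3(BJ)/def2-SVP in the gas phase, and a barrier is counted from the separated molecules. The blind forecast that the methyl member would have the lower barrier holds: the barrier in electronic energy above the separated molecules at ωB97M-V/def2-TZVP//B3LYP-D3(BJ)/def2-SVP in the gas phase for the methyl member, 21.7 kcal/mol, is lower than that for the cyano member, 29.6 kcal/mol. As for the gap, the blind forecast of 6.0 kcal/mol for the gap by which the methyl member would lie below the other, both barriers taken in electronic energy above the separated molecules at ωB97M-V/def2-TZVP//B3LYP-D3(BJ)/def2-SVP in the gas phase, came out 1.9 kcal/mol too small, which counts as a hit. In the calculation, the barrier in electronic energy above the separated molecules at ωB97M-V/def2-TZVP//B3LYP-D3(BJ)/def2-SVP in the gas phase of the cyano member lies 7.9 kcal/mol above that of the methyl member.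

Now the transition states. The bond orders are of Wiberg's kind, in the IAO basis and the charges are IAO charges, at B3LYP-D3(BJ)/def2-SVP. The transition state is early in both members. The group was changed on C1. The next bond to ask about is C1-O8: in the optimised structures, C1-O8 at the transition state of the cyano member, 2.27 Å, is longer than that bond at the transition state of the methyl member, 2.13 Å. Its partner at the methylene end is C4-O8: C4-O8 at the transition state of the cyano member, 1.84 Å, is shorter than that bond at the transition state of the methyl member, 2.04 Å. Within the pair of new bonds to O8, at the transition state of the cyano member, C1-O8 is less advanced than C4-O8. C4-O8 at the transition state of the methyl member, 2.04 Å, is shorter than C1-O8, 2.13 Å.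

The peracid side comes next. The two members are about the same in the H8-O7 distance, the O8-H8 distance, the O8-O10 distance, the charge on O8 and the charge on H8, all at the transition state. On the alkene carbons, the charge on C1 at the transition state of the cyano member, 0.04 e, is more negative than that at the transition state of the methyl member, 0.15 e, and the charge on C4 at the transition state of the cyano member, -0.13 e, is more positive than that at the transition state of the methyl member, -0.21 e. Over on the acid fragment, the charge on O10 at the transition state of the cyano member, -0.32 e, is more positive than that at the transition state of the methyl member, -0.35 e, and the charge on O7 at the transition state of the methyl member, -0.52 e, is more negative than that at the transition state of the cyano member, -0.49 e.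

Where the step ends: the epoxide `C[C@@]1(C#N)CO1` or `CC1(C)CO1`, with `CC(=O)O` beside it. The reaction energy in electronic energy between the separate, relaxed molecules of the two sides at ωB97M-V/def2-TZVP//B3LYP-D3(BJ)/def2-SVP in the gas phase for the cyano member, -46.2 kcal/mol, is higher than that for the methyl member, -51.0 kcal/mol.

Does the barrier go along with the C1-O8 distance at the transition state?

In this pair the lower barrier in electronic energy above the separated molecules at ωB97M-V/def2-TZVP//B3LYP-D3(BJ)/def2-SVP in the gas phase goes with the shorter C1-O8 distance at the transition state.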